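`N[c:7]1[cH:2][n:6][cH:1][nH:3]1`

On the drawing, an amino group sits on C7, and the ring neighbours of C7 are N3 and C2, each carrying one hydrogen: `N[c:7]1[cH:2][n:6][cH:1][nH:3]1>>[H]/[N:3]=[C:7](\N)[CH:2]1[N:6]=[CH:1]1`. The class of this step gathers steps that start from one molecule, drawn from two public data sets and recomputed at one level, in each of which, as here, a carbon-carbon bond forms, an aromatic carbon-nitrogen bond breaks, two aromatic carbon-nitrogen bonds become double bonds, an aromatic carbon-carbon bond becomes a single bond and an aromatic carbon-nitrogen bond becomes a single bond. Membership goes by the changing bonds and by which of them share an atom, not by what else the molecule bears; the largest member has 9 non-hydrogen atoms.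

The starting material is an aminoimidazole, a five-membered aromatic ring that runs C7, C2, N6, C1, N3 and back to C7. C1 carries a hydrogen and stands between the two ring nitrogens, N3 and N6, and N6 carries no hydrogen. Reactant and product are isomers: no atom is gained or lost. N3-C1 breaks, and that opens the five-membered ring. C1-C2 forms as the new bond, and it closes a ring of C1, C2 and N6. Within that ring, C2-N6 drops to a single bond and C1-N6 rises to a double bond. Outside it, C7-C2 drops to a single bond and N3-C7 rises to a double bond. What is new in the product is this three-membered ring, with a hydrogen on C1 and, on C2, a hydrogen plus an open amidine group, in which C7 bears the amino group and N3, now an end nitrogen, bears one hydrogen.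

The two barriers are taken from the minimum at the reactant end of the path; one level serves throughout, B3LYP-D3(BJ)/def2-SVP in the gas phase, for geometries and harmonic frequencies too; in this class one molecule passes through the saddle point. No vibration is ever at rest; what all of them keep at absolute zero is the zero-point energy, and its change enters the barrier. This step's barrier is 97.0 kcal/mol in electronic energy and 93.5 kcal/mol with zero-point energy: a correction of -3.5 kcal/mol. 51 steps counted for the class: a median correction of -3.8 kcal/mol, four in five between -4.5 kcal/mol and -3.1 kcal/mol; this step's correction lies inside that range. For a further step of the class: its electronic barrier less 3.8 kcal/mol, margin 0.7 kcal/mol: enough in at least four of five counted steps. The rule's answer for this step is 93.2 kcal/mol, the calculated barrier 93.5 kcal/mol; they part by 0.3 kcal/mol: inside the margin.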